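One bond has to be made and one has to be broken in `CC/[CH:8]=[CH:7]/[C:9](C)(C)[O:3][C:6](C(F)(F)F)=[NH:4]>>CC[C@@H:8]([CH:7]=[C:9](C)C)[NH:4][C:6](C(F)(F)F)=[O:3]`: N4-C8 forms and O3-C9 breaks. What else must change? Look at the left side first. O3 links C9 to C6, C6 carries the trifluoromethyl group and a double bond to N4, and C7 and C8 share the carbon-carbon double bond. Now look at the right side. C6-O3 rises to a double bond, N4-C6 drops to a single bond, C9-C7 rises to a double bond and C7-C8 drops to a single bond. C8 now holds N4 and the ethyl group, and C9 keeps its two methyl groups.

The step drawn here, read from left to right, is a [3,3]-sigmatropic rearrangement of an allylic imidate to an amide (the Overman type).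

Where do the reacting atoms stand at the saddle point? They form a ring of six atoms, O3, C6, N4, C8, C7 and C9, in a chair. The saddle point and the minima on both sides were optimised at B3LYP-D3(BJ)/def2-SVP, and every other level you meet here is a single point on those structures. How high is the barrier on them, and how far does the number differ from one level to the next? The level is B3LYP-D3(BJ)/def2-SVP in the gas phase, the energies are given in electronic energy and a barrier is counted from the reactant at its lowest located minimum, unless something else is named.

Take the shifts before the barriers. What does B3LYP/6-31G(d) do to the barrier? With B3LYP-D3(BJ)/def2-SVP as the reference, B3LYP/6-31G(d)//B3LYP-D3(BJ)/def2-SVP gives a barrier, counted from the reactant at its lowest located minimum, that is 2.2 kcal/mol higher, in electronic energy in the gas phase. And what of B3LYP-D3(BJ)/def2-TZVP, which has the functional of the reference with another basis set? With B3LYP-D3(BJ)/def2-SVP as the reference, B3LYP-D3(BJ)/def2-TZVP//B3LYP-D3(BJ)/def2-SVP gives a barrier, counted from the reactant at its lowest located minimum, that is 1.7 kcal/mol lower, in electronic energy in the gas phase. Then you change the functional and keep the basis set of the reference, at PBE0-D3(BJ)/def2-SVP. With B3LYP-D3(BJ)/def2-SVP as the reference, PBE0-D3(BJ)/def2-SVP//B3LYP-D3(BJ)/def2-SVP gives a barrier, counted from the reactant at its lowest located minimum, that is 4.3 kcal/mol higher, in electronic energy in the gas phase.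

Now the barriers themselves, in the same order. You start from a barrier of 24.7 kcal/mol at B3LYP-D3(BJ)/def2-SVP in the gas phase, in electronic energy, above the reactant at its lowest located minimum. Next comes a barrier of 26.9 kcal/mol at B3LYP/6-31G(d)//B3LYP-D3(BJ)/def2-SVP in the gas phase, in electronic energy, above the reactant at its lowest located minimum. After that you read a barrier of 23.0 kcal/mol at B3LYP-D3(BJ)/def2-TZVP//B3LYP-D3(BJ)/def2-SVP in the gas phase, in electronic energy, above the reactant at its lowest located minimum. The last of the four is a barrier of 29.0 kcal/mol at PBE0-D3(BJ)/def2-SVP//B3LYP-D3(BJ)/def2-SVP in the gas phase, in electronic energy, above the reactant at its lowest located minimum.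

What about the product side of the step? Here you start from a reaction energy of -20.9 kcal/mol at B3LYP-D3(BJ)/def2-SVP in the gas phase, in electronic energy, between the reactant and the product, each at its lowest located minimum. Next comes a reaction energy of -18.8 kcal/mol at B3LYP/6-31G(d)//B3LYP-D3(BJ)/def2-SVP in the gas phase, in electronic energy, between the reactant and the product, each at its lowest located minimum. After that you read a reaction energy of -19.8 kcal/mol at B3LYP-D3(BJ)/def2-TZVP//B3LYP-D3(BJ)/def2-SVP in the gas phase, in electronic energy, between the reactant and the product, each at its lowest located minimum. The last of the four is a reaction energy of -22.2 kcal/mol at PBE0-D3(BJ)/def2-SVP//B3LYP-D3(BJ)/def2-SVP in the gas phase, in electronic energy, between the reactant and the product, each at its lowest located minimum. Outside that comparison, ωB97M-V/def2-TZVP, which benchmarks usually find more accurate, gives this step a barrier of 30.1 kcal/mol on the same geometries. ωB97M-V/def2-TZVP also gives this step a reaction energy of -18.1 kcal/mol, though there it is not clearly the better level.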